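Put the structure on the board and read it with me: `C[Si](C)(C)C[C:2]1=[CH:7][CH2:3][O:1][C:6](=O)[CH2:8]1`. Start at C2. It carries the trimethylsilylmethyl group, and it is double-bonded to C7. Next to C7 sits C3, a ring methylene that is tied to the oxygen O1. O1 is bound to C6, the carbonyl carbon, which also carries the second oxygen of the ester group. C6 is joined to C8, another methylene, and C8 closes the ring at C2. So you are looking at a six-membered ring with an ester group built into it and a silicon-bearing side chain on an alkene carbon.

What happens to this ring? Two ring bonds break, C8-C6 and C3-O1. C6 leaves with both of its oxygens, and O1-C6 rises to a double bond. That fragment is carbon dioxide, `O=C=O`. C8-C2 and C7-C3 each rise to a double bond, and C2-C7 drops to a single bond. The four carbons C8, C2, C7 and C3 make up the diene `[CH2:3]=[CH:7][C:2](=[CH2:8])C[Si](C)(C)C`, and the side chain stays on C2. The step drawn here, read from left to right, is a retro-hetero-Diels-Alder loss of carbon dioxide from a 3,6-dihydro-2-pyranone to a diene.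

What would you expect from these structures alone? Here is what a forecaster expected, before any number was known. The forecaster pictured one cyclic transition state with six electrons shifting and no intermediate on the way. The forecaster concluded that the path would run in a single stage.

The two breaking bonds were not expected to behave alike. To the forecaster, C3-O1 was an allylic bond polarised toward oxygen, and it reasoned that stretching this bond would place positive character on the C3-C7-C2 fragment and negative character on O1. The neighbouring carbonyl should accept that negative character, and the silicon of the side chain should help the cationic allyl fragment. The forecaster expected C3-O1 to change first on that account. The forecaster judged C8-C6 to be stronger and less polarisable, and it expected this bond to lag.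

The forecaster reasoned that two sigma bonds would have to break for the gain of diene conjugation and carbon dioxide. That cost should be felt in electronic energy before the stabilisation of the products. From that the forecaster guessed a height for the barrier. The forecaster expected the transition state near the middle of the path. Both bonds should be stretched there and neither should be broken. It reasoned that the reaction would not run strongly downhill in electronic energy.

Now you can follow the path itself, and first you need the footing. The level is B3LYP-D3(BJ)/def2-SVP in the gas phase and the energies are given in electronic energy, unless something else is named; a barrier is counted from the minimum at the reactant end of the path. The charges are IAO charges and the bond orders are of Wiberg's kind, in the IAO basis.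

Keep your eye on the two breaking bonds, C3-O1 and C8-C6, and read their lengths and bond orders as you go. 27% into the stretch of the path in which the bonds change, the electronic energy at B3LYP-D3(BJ)/def2-SVP in the gas phase stands at 26.3 kcal/mol above the minimum at the reactant end of the path; C8-C6 is 1.57 Å long (bond order 0.88), C3-O1 is 1.96 Å long (0.57).

Go on to the top of the climb. Where does the transition state lie? The transition state lies at 50% of the stretch of the path in which the bonds change. And how high is it? The calculation gives a barrier of 32.7 kcal/mol in electronic energy above the minimum at the reactant end of the path at B3LYP-D3(BJ)/def2-SVP in the gas phase. Right beside that stands a barrier of 39.0 kcal/mol in electronic energy above the minimum at the reactant end of the path at ωB97M-V/def2-TZVP//B3LYP-D3(BJ)/def2-SVP in the gas phase. The blind forecast of 38.0 kcal/mol for the barrier in electronic energy above the minimum at the reactant end of the path at B3LYP-D3(BJ)/def2-SVP in the gas phase lies 5.3 kcal/mol over the calculated value. What of its position? The blind forecast that the transition state would be central holds: judged by how far the bond changes have come, the transition state is central.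

Stay at that saddle point and put the two breaking bonds next to each other. At the transition state, C8-C6 is less advanced than C3-O1. Do the bonds change together or one after the other? The blind forecast that C3-O1 would change before C8-C6 along the path holds: along the path C3-O1 changes before C8-C6. You can place each bond on the stretch for yourself: C3-O1 is half changed at 34% of the stretch of the path in which the bonds change, and C8-C6 is half changed at 66% of that stretch. Now the shape of the whole path. The blind forecast that the path would run in one stage holds: the path has a single stage.

Step past the transition state and look at the same two bonds once more. 73% into the stretch of the path in which the bonds change, the electronic energy at B3LYP-D3(BJ)/def2-SVP in the gas phase stands at 27.5 kcal/mol above the minimum at the reactant end of the path; C8-C6 is 1.97 Å long (bond order 0.37), C3-O1 is 2.48 Å long (0.06). At 73% of that stretch the path is not yet at its end: the energy there lies 25.3 kcal/mol above the minimum at the product end of the path. Last comes a reaction energy in electronic energy between the minima at the two ends of the path at B3LYP-D3(BJ)/def2-SVP in the gas phase that comes to 2.2 kcal/mol.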